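You asked: in this family of ring closures, where one group on a side chain changes from member to member, what changes along with the barrier?

Let us begin with the bonds, on the propyl member as drawn: `C1C[N+:3]([O-:2])=[CH:9]C1.CCCC[C:1]#[CH:6]>>CCCC[C:1]1=[CH:6][C@H:9]2CCC[N:3]2[O:2]1`. Two bonds have to be made, C9-C6 and O2-C1. Nothing is drawn as breaking outright. C9-N3 drops to a single bond, and C6-C1 goes from a triple bond on the left to a double bond on the right.

Put the labels on your own sketch and look at the ring partner by itself, `C1C[N+:3]([O-:2])=[CH:9]C1`. It is a ring of five atoms in which N3 bears O2 and is double-bonded to C9, and it is the same molecule in all four members. O2 and C9 are the two atoms that take up the new bonds, C9 with C6 and O2 with C1. N3 stays bonded to both of them. The product holds a second ring of five atoms, made of O2, N3, C9, C6 and C1, fused to the old ring along N3-C9. At the transition state the reacting atoms form a ring of five atoms, in every member.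

Now the other partner, the one place where the members differ. In the propyl member it is `[CH:6]#[C:1]CCCC`, in the methoxymethyl member `[CH:6]#[C:1]CCOC`, in the (methoxycarbonyl)methyl member `[CH:6]#[C:1]CCC(=O)OC`, and in the ethoxy member `[CH:6]#[C:1]COCC`. Read each one outward from the triple bond. C6 carries a hydrogen in all four. C1 carries a methylene in all four, and the named group is joined to that methylene, two bonds away from C1. The reacting atoms themselves are therefore alike throughout, and the change stands out on the side chain.

The members can be grouped in two ways. By the atom that joins the group to the methylene, propyl, methoxymethyl and (methoxycarbonyl)methyl attach through a carbon, and ethoxy attaches through an oxygen. By what the group contains, propyl holds nothing but carbon and hydrogen, and the other three hold oxygen: an ether oxygen in the methoxymethyl and ethoxy members, an ester group in the (methoxycarbonyl)methyl member. Count the bonds from C1 to the ether oxygen: two in the ethoxy member, three in the methoxymethyl member. In the (methoxycarbonyl)methyl member the carbonyl carbon stands three bonds from C1.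

That leaves several questions, and we will take them one at a time. How high is the barrier for each group? Does the reaction energy change from member to member along with it? How long are the two new bonds at the transition state? And how far, and how evenly, have they come there?

Some ground first for the energies. Here the level is ωB97M-V/def2-TZVP//B3LYP-D3(BJ)/def2-SVP in the gas phase, energies are told in electronic energy and a barrier is measured from the separated molecules, save where something else is named.

Here are the barriers: in rising order of the barrier in electronic energy above the separated molecules at ωB97M-V/def2-TZVP//B3LYP-D3(BJ)/def2-SVP in the gas phase: the (methoxycarbonyl)methyl member, 10.4 kcal/mol; the ethoxy member, 12.1 kcal/mol, and the methoxymethyl member, 12.5 kcal/mol, and the propyl member, 13.0 kcal/mol, about the same. The series covers a range of 2.6 kcal/mol between the lowest and the highest value of the barrier in electronic energy above the separated molecules at ωB97M-V/def2-TZVP//B3LYP-D3(BJ)/def2-SVP in the gas phase in the series.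

Keep that order in view and turn to the reaction energies. Closing the new ring in the side-chain hydrocarbon case carries a reaction energy for the propyl member of -51.6 kcal/mol in electronic energy between the separate, relaxed molecules of the two sides at ωB97M-V/def2-TZVP//B3LYP-D3(BJ)/def2-SVP in the gas phase. With an ether oxygen three bonds out, the closure comes with a reaction energy for the methoxymethyl member of -52.1 kcal/mol in electronic energy between the separate, relaxed molecules of the two sides at ωB97M-V/def2-TZVP//B3LYP-D3(BJ)/def2-SVP in the gas phase. The ester chain brings a reaction energy for the (methoxycarbonyl)methyl member of -52.6 kcal/mol in electronic energy between the separate, relaxed molecules of the two sides at ωB97M-V/def2-TZVP//B3LYP-D3(BJ)/def2-SVP in the gas phase. With the oxygen on the methylene itself, the calculation arrives at a reaction energy for the ethoxy member of -50.9 kcal/mol in electronic energy between the separate, relaxed molecules of the two sides at ωB97M-V/def2-TZVP//B3LYP-D3(BJ)/def2-SVP in the gas phase.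

Next, the distances between the atoms that are bonding. The optimised structures have 2.15 Å for C9-C6 and 2.15 Å for O2-C1 at the transition state of the propyl member, and 2.15 Å for C9-C6 and 2.16 Å for O2-C1 at the transition state of the methoxymethyl member. For the other two groups they have 2.13 Å for C9-C6 and 2.16 Å for O2-C1 at the transition state of the (methoxycarbonyl)methyl member, and 2.14 Å for C9-C6 and 2.15 Å for O2-C1 at the transition state of the ethoxy member.

Distances are one measure of progress, and bond orders are another. A word on those: the bond orders are of Wiberg's kind, in the IAO basis, at B3LYP-D3(BJ)/def2-SVP. How far have the new bonds come? The two forming bonds have made 31% of their change in bond order on average at the transition state of the propyl member, and the two forming bonds have made 32% of their change in bond order on average at the transition state of the methoxymethyl member. Likewise, the two forming bonds have made 32% of their change in bond order on average at the transition state of the (methoxycarbonyl)methyl member, and the two forming bonds have made 32% of their change in bond order on average at the transition state of the ethoxy member.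

How evenly do the two bonds change? The calculation assigns a synchronicity of 0.87 at the transition state of the propyl member, and a synchronicity of 0.86 at the transition state of the methoxymethyl member. The same measure comes to a synchronicity of 0.86 at the transition state of the (methoxycarbonyl)methyl member, and a synchronicity of 0.85 at the transition state of the ethoxy member.

One last question: where on the path does the saddle point stand? The transition state is early in all four members.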